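Start with the drawing, since that is what a synthetic chemist has in hand. The partner with the cyclopropyl group is `C/[N:6]=[N+:3](\C)[N-:5]C1CC1`, a chain of three nitrogens. N6 and N3 each carry a methyl group, and N5 carries the cyclopropyl ring. The alkyne is `FC[C:2]#[CH:4]`, with the fluoromethyl group on C2 and a hydrogen on C4. The full reaction is `C/[N:6]=[N+:3](\C)[N-:5]C1CC1.FC[C:2]#[CH:4]>>C[N:6]1[N:3](C)[N:5](C2CC2)[C:2](CF)=[CH:4]1`. Two bonds form, N6-C4 and N5-C2, and they close a five-membered ring. The second member is `CC(=O)[N-:5]/[N+:3](C)=[N:6]/C`, the same chain with an acetyl group on N5 in place of the cyclopropyl ring. That one change therefore sits directly on an atom that gains a bond. The alkyne and both methyl groups stay as they were.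

The forecaster reasoned that the acetyl carbonyl would soak up the charge on N5 and weaken its push toward C2. The forecaster expected that conjugation to be given up in the new bond at N5, with the loss paid in the barrier. With the cyclopropyl group the charge should stay on N5, and nothing of value should be lost on bonding to C2. The forecaster thought the alkyne would be best matched by a more nucleophilic partner. The forecaster concluded that the cyclopropyl member should have the lower barrier by a clear gap.

Unless something else is named, an energy here is an electronic energy at ωB97M-V/def2-TZVP on geometries from B3LYP-D3(BJ)/def2-SVP in the gas phase, and a barrier is counted from the separated molecules. The blind forecast that the cyclopropyl member would have the lower barrier does not hold: the barrier in electronic energy above the separated molecules at ωB97M-V/def2-TZVP//B3LYP-D3(BJ)/def2-SVP in the gas phase for the acetyl member, 7.7 kcal/mol, is lower than that for the cyclopropyl member, 12.4 kcal/mol. For the size of the gap, the blind forecast of 4.0 kcal/mol for the gap by which the cyclopropyl member would lie below the other, both barriers taken in electronic energy above the separated molecules at ωB97M-V/def2-TZVP//B3LYP-D3(BJ)/def2-SVP in the gas phase, came out 8.7 kcal/mol too large. In the calculation, the barrier in electronic energy above the separated molecules at ωB97M-V/def2-TZVP//B3LYP-D3(BJ)/def2-SVP in the gas phase of the cyclopropyl member lies 4.7 kcal/mol above that of the acetyl member.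

Both members end at the same kind of ring, drawn for the cyclopropyl member as `CN1C=C(CF)N(C2CC2)N1C`. Over the whole step, the reaction energy in electronic energy between the separate, relaxed molecules of the two sides at ωB97M-V/def2-TZVP//B3LYP-D3(BJ)/def2-SVP in the gas phase for the cyclopropyl member, -58.0 kcal/mol, is higher than that for the acetyl member, -67.3 kcal/mol.

Now for the point of highest energy on each path. In each member the reacting atoms form a ring of five atoms at the transition state. The bond orders are of Wiberg's kind, in the IAO basis and the charges are IAO charges, at B3LYP-D3(BJ)/def2-SVP. The transition state is early in both members, and the two members are about the same in the mean share of their change in bond order that the two forming bonds have made, the charge on N5, the charge on C4 and the synchronicity, all at the transition state.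

The changed group stands on N5, and N5 bonds to C2. At the carbon end of that new bond, the charge on C2 at the transition state of the acetyl member, -0.02 e, is more positive than that at the transition state of the cyclopropyl member, -0.08 e. At the other forming bond, N6-C4, the charge on N6 at the transition state of the acetyl member, -0.20 e, is more positive than that at the transition state of the cyclopropyl member, -0.23 e.

Does the barrier go along with the charge on C2 at the transition state?

In this pair the lower barrier in electronic energy above the separated molecules at ωB97M-V/def2-TZVP//B3LYP-D3(BJ)/def2-SVP in the gas phase goes with the less negative charge on C2 at the transition state.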